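On the carbon chain of `Clc1ccccc1[C:10](=[CH2:1])/[CH:6]=[CH:8]\[CH:9]=[CH:5]/[CH3:7]>>Clc1ccccc1/[C:10]([CH3:1])=[CH:6]/[CH:8]=[CH:9]\[CH:5]=[CH2:7]`, C10 carries a phenyl ring with chlorine at the ring position next to its point of attachment, and C10 also carries the methylene end C1, while a methyl carbon, C7, sits on C5 at the other end of the chain.

As drawn, from left to right, this step is a [1,7]-sigmatropic hydrogen shift.

The reactant is an open-chain triene: its three double bonds are C10-C1, C6-C8 and C9-C5, and they alternate with the single bonds C10-C6 and C8-C9. Both C6-C8 and C9-C5 are drawn cis. Along the path of the hydrogen, the carbons run C7, C5, C9, C8, C6, C10, C1, seven atoms in a row, and the aryl group is the only substituent on that row other than hydrogen. The chlorine stands on the aryl ring, outside the row, and none of its bonds changes. Of the reacting atoms, C7 bears three hydrogens, H7 among them; C1 bears two; C5, C9, C8 and C6 bear one each; C10 bears none.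

One hydrogen changes its place: H7-C7 breaks and H7-C1 forms, taking H7 from one end of the row to the other. In the same step, C7-C5, C9-C8 and C6-C10 each rise to a double bond, while C5-C9, C8-C6 and C10-C1 each drop to a single bond. The product, `[CH2:7]=[CH:5]/[CH:9]=[CH:8]\[CH:6]=[C:10](/[CH3:1])c1ccccc1Cl`, is again a triene: C7 is now a methylene end and C1 a methyl group on C10. C8-C9 is drawn cis, and across C10-C6 the aryl group is drawn trans to C8.

Gas phase, electronic energies, barriers from the reactant at its lowest located minimum; the geometries come from B3LYP-D3(BJ)/def2-SVP.

This step's barrier reads 24.4 kcal/mol at M06-2X/def2-TZVP and 26.3 kcal/mol at ωB97M-V/def2-TZVP, a move by +1.9 kcal/mol.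

Among the 210 steps of its class computed alike the median move is +1.3 kcal/mol; between +0.7 kcal/mol and +1.8 kcal/mol lie eight of ten: this step lies over the upper end of that span.

Add the class's median to a barrier at M06-2X/def2-TZVP: in eight of ten or more of these steps the sum lay within 0.6 kcal/mol of the barrier at ωB97M-V/def2-TZVP; on a next step of the class allow for as much.

On this step itself 24.4 kcal/mol with the median added gives 25.7 kcal/mol, 0.6 kcal/mol from the 26.3 kcal/mol at ωB97M-V/def2-TZVP: within that allowance; that allowance is the span's longer side: a step can lie beyond the nearer end of the span and within the allowance; taken as it is, the barrier at M06-2X/def2-TZVP misses that at ωB97M-V/def2-TZVP by 1.9 kcal/mol; this step is itself among the 210 steps counted.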